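The forecaster thought of charge as soon as it saw the structures. The reaction as drawn is `C=CC[N:8](CCC[CH2:5][Br:6])[C@H](C)Cn1c(nc2c1cccc2)S>>c1c2n(c(nc2ccc1)S)C[C@H]([N+:8]1([CH2:5]CCC1)CC=C)C.[Br-:6]`. As drawn, the step is a displacement of bromide by an amine of the same chain, which closes a ring. In the reactant, N8 carries an allyl group, a branched carbon and a four-carbon chain, and C5 is the chain carbon that bears Br6. The new bond N8-C5 forms and the bond C5-Br6 breaks, and the ring of the product holds N8 and four carbons.

The forecaster reasoned that two neutral centres would become a cation and an anion. It expected this separation of charge to be costly in the gas phase. It also expected a late transition state with substantial ion-pair character. The forecaster judged that the short tether would keep the angle at C5 somewhat below linear, at a small cost. It thought the allyl group and the branched carbon would add some penalty at the nitrogen. The forecaster argued that the heterocyclic arm would slightly lower the nucleophilicity of N8. Against these costs, C5 should be an unhindered primary carbon and bromide should be a good leaving group. The forecaster expected the departing bromide to stay close to the forming ammonium centre and gain electrostatic attraction. It thought the five-membered closure would be favourable. The forecaster weighed these points and committed to one figure for the barrier. It reasoned that a late transition state would leave C5-Br6 strongly stretched and N8-C5 fairly short.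

The neural network potential OrbMol v2 yielded coordinates and energies. For what follows, the zero is the path's first minimum, with gas-phase electronic energy. This ring closure comes out with a 27.5 kcal/mol barrier. The blind guess of 24.0 kcal/mol for the barrier lies 3.5 kcal/mol under the calculated value. The overall balance of the step is a reaction energy that comes to 15.4 kcal/mol between the two end minima, where the products lie together as an ion pair. The barrier is that of a single initial conformer.

Now the two changing bonds, one at a time. GFN2-xTB provided the Wiberg bond orders. The forming bond shows a bond order of 0.37 for N8-C5 at the transition state, with N8-C5 of length 1.97 Å at the saddle point. The guess of 2.03 Å for N8-C5 is 0.06 Å longer than the calculated value. The ring has N8-C5 measuring 1.53 Å at the path's end. The bond to bromide shows C5-Br6 measuring 1.95 Å in the path's first minimum. Next comes a bond order of 0.52 for C5-Br6 in the transition state, with C5-Br6 at 2.52 Å at the saddle. The forecast of 2.50 Å for C5-Br6 is 0.02 Å shorter than the calculated value. The potential approximates ωB97M-V/def2-TZVPD. The uphill reaction energy belongs to the gas phase. A polar solvent stabilises the ammonium and bromide ions, and there such a ring closure runs downhill.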